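Student: How do I follow this cycloaddition along its path, and where does its highest point lie?

Tutor: Start with what the drawings show. One partner is `[CH:9]#[N+:6][NH-:7]`, a chain of three heavy atoms. C9 is a terminal carbon carrying one hydrogen, and it is drawn with a triple bond to N6. N6 holds the formal positive charge. N7, at the other end, carries one hydrogen and the formal negative charge. The other partner is `CC(C)O[CH:4]=[CH2:2]`. Its alkene has a methylene end, C2, and an inner carbon, C4. C4 bears the oxygen of the isopropoxy group. The product is `CC(C)O[C@H:4]1[CH:9]=[N:6][NH:7][CH2:2]1`, a ring of five atoms drawn without formal charges.

Now list the bonds. C9-C4 forms, and N7-C2 forms. These two bonds join the ends of the three-atom chain to the two alkene carbons, so a ring closes. C4-C2 drops to a single bond. C9-N6, drawn triple in the reactant, is drawn double in the product. At the transition state the reacting atoms form a ring of five atoms. Note also which end meets which: the carbon end C9 goes to the oxygen-bearing C4, and the nitrogen end N7 goes to the methylene C2.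

That leaves questions the drawings cannot settle. Does the path have an intermediate? Where on the path does the transition state lie? How long are the two new bonds there? How high is the barrier?

Two conventions come before any number: by bond order is meant the Wiberg bond order in the IAO basis, by charge the IAO charge. Also, energies are given in electronic energy at B3LYP-D3(BJ)/def2-SVP in the gas phase, unless something else is named, and a barrier is counted from the complex of the two partners.

On the matter of an intermediate, the path runs in one stage. As for the place of the top, the transition state lies at 34% of the stretch of the path in which the bonds change, and judged by how far the bond changes have come, the transition state is early.

Look at the molecule at that point, and watch the two distances across the ring that is closing. In the calculation, 34% into the stretch of the path in which the bonds change, the electronic energy at B3LYP-D3(BJ)/def2-SVP in the gas phase stands at 15.0 kcal/mol above the complex of the two partners; C9-C4 is 2.25 Å long (bond order 0.29), N7-C2 is 2.38 Å long (0.26).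

The height of this point is the barrier of the step, which the geometry's own level gives as a 15.0 kcal/mol barrier in electronic energy above the complex of the two partners at B3LYP-D3(BJ)/def2-SVP in the gas phase. A second energy on the same geometry yields a 17.3 kcal/mol barrier in electronic energy above the complex of the two partners at ωB97M-V/def2-TZVP//B3LYP-D3(BJ)/def2-SVP in the gas phase.

How far along do the two new bonds reach the middle of their change? The computed bond orders say that C9-C4 is half changed at 49% of the stretch of the path in which the bonds change, and N7-C2 is half changed at 52% of that stretch.

Now go to the product end of the stretch. Look at the same two distances again, and at the energy relative to the same starting complex. There, 99% into the stretch of the path in which the bonds change, the electronic energy at B3LYP-D3(BJ)/def2-SVP in the gas phase stands at 39.3 kcal/mol below the complex of the two partners; C9-C4 is 1.57 Å long (bond order 0.95), N7-C2 is 1.68 Å long (0.91).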